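Which bonds are made and broken between the labelled atoms in `C[C:5](=[CH2:7])[CH-:4][N+:8]#[C:9]c1ccc(Br)cc1>>C[C:5]1=[CH:4][N:8]=[C:9](c2ccc(Br)cc2)[CH2:7]1`, and where does this step stand in its class?

The step drawn here, read from left to right, is a 1,5-electrocyclisation of a C-vinyl nitrile ylide.

The one bond made is C9-C7, and no bond is broken outright. The left-hand molecule is an open chain with two formal charges: C4 bears a negative charge and one hydrogen, and N8 bears a positive charge. N8 is triply bonded to C9, which carries a para-bromophenyl group. C4 is also bonded to C5, which bears a methyl group and is double-bonded to C7, a methylene end. The right-hand molecule is neutral and holds one ring of five atoms, four carbons and one nitrogen. In this ring, C7 is a methylene group bonded to both C5 and C9. C9 has two neighbours in the reactant, N8 and the aryl carbon; in the product it has three, with C7 as the new one. C9-N8 drops from a triple to a double bond. C5-C7 drops to a single bond. C4-C5 rises to a double bond, and it carries the methyl group at C5 and the hydrogen at C4. N8 stands between C4 and C9 in the ring and bears no charge there, and C4 bears none either.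

Both levels are run on one set of geometries, from B3LYP-D3(BJ)/def2-SVP; by reaction energy is meant the difference between the reactant and the product, each at its lowest located minimum; all energies are electronic energies in the gas phase. The reaction energy of this step is -46.9 kcal/mol at M06-2X/def2-TZVP, -50.3 kcal/mol at ωB97M-V/def2-TZVP, a shift of -3.4 kcal/mol. In this class, with 99 steps counted, the shift has a median of -3.9 kcal/mol, eight of ten from -4.2 kcal/mol to -3.2 kcal/mol; this step is among those counted and lies inside that span. With a further step of this class in hand, take 3.9 kcal/mol off the value at M06-2X/def2-TZVP, and the result estimates that step's reaction energy at ωB97M-V/def2-TZVP, usually to within 0.7 kcal/mol, as far as that span reaches from the median; it is the shift's spread that the margin measures: how near either level comes to the true value is another matter. For this step the rule yields -46.9 kcal/mol less 3.9 kcal/mol, that is -50.8 kcal/mol; the value computed at ωB97M-V/def2-TZVP is -50.3 kcal/mol; the two values lie 0.5 kcal/mol apart, inside the margin.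

How often such an estimate holds was counted on some computed cases of the class; for further cases it may hold less often.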